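Look at the two reactions as drawn before you think about any energy. The ylide is `C/[N+:1]([CH2-:2])=[CH:5]/C#N` in both: a methylene end, C2, on N1, and on the other side of N1 the carbon C5, which bears the cyano group. The alkyne is `C[C:7]#[C:8]Br` in one member and `C[C:7]#[C:8]C(F)(F)F` in the other. C7 bears a methyl group each time. What is changed? Only the group on C8, bromine against trifluoromethyl. Where does it sit? On an atom that receives a new bond: C5-C8 forms, C2-C7 forms, and a five-membered ring closes, as in `CC1=C(Br)[C@@H](C#N)N(C)C1`.

What would you say from the structures alone? A forecaster reasoned that the ylide would donate into the alkyne's empty orbital. It reasoned that the barrier would depend on how strongly the group on C8 brings that orbital down and makes C7 the end that C2 attacks. The trifluoromethyl group was expected to pull density out of the triple bond with nothing given back. Bromine was expected to return part of what it takes through its lone pairs, and its size was thought to give it no advantage. The forecaster expected the trifluoromethyl member to have the lower barrier, by a clear margin.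

A word on conventions: unless something else is named, an energy here is an electronic energy at ωB97M-V/def2-TZVP on geometries from B3LYP-D3(BJ)/def2-SVP in the gas phase, and a barrier is counted from the complex of the two partners. As to which member, the blind forecast that the trifluoromethyl member would have the lower barrier holds: the barrier in electronic energy above the complex of the two partners at ωB97M-V/def2-TZVP//B3LYP-D3(BJ)/def2-SVP in the gas phase for the trifluoromethyl member, 9.1 kcal/mol, is lower than that for the bromo member, 11.1 kcal/mol. For the size of the gap, the blind forecast of 4.0 kcal/mol for the gap by which the trifluoromethyl member would lie below the other, both barriers taken in electronic energy above the complex of the two partners at ωB97M-V/def2-TZVP//B3LYP-D3(BJ)/def2-SVP in the gas phase, came out 2.0 kcal/mol too large, which counts as a hit. From one member to the other, the barrier in electronic energy above the complex of the two partners at ωB97M-V/def2-TZVP//B3LYP-D3(BJ)/def2-SVP in the gas phase of the trifluoromethyl member lies 2.0 kcal/mol below that of the bromo member.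

Now the two transition states, one bond at a time. You need to know that the bond orders are of Wiberg's kind, in the IAO basis and the charges are IAO charges, at B3LYP-D3(BJ)/def2-SVP. The changed group stands on C8. The bond to ask about is C5-C8, and the optimised structures tell you that C5-C8 at the transition state of the trifluoromethyl member, 2.46 Å, is shorter than that bond at the transition state of the bromo member, 2.50 Å. How evenly do the two new bonds come on? In the calculation, at the transition state of the bromo member, C2-C7 and C5-C8 are about equally far along, and at the transition state of the trifluoromethyl member, C2-C7 and C5-C8 are about equally far along. On the position along the path, the transition state is early in both members. Several quantities can be taken at once: the two members are about the same in the C2-C7 distance, the charge on C5 and the charge on C2, all at the transition state. That leaves the alkyne carbons. At the carbon with the changed group, the charge on C8 at the transition state of the bromo member, -0.22 e, is more negative than that at the transition state of the trifluoromethyl member, -0.16 e. At its neighbour, the charge on C7 at the transition state of the bromo member, -0.07 e, is more negative than that at the transition state of the trifluoromethyl member, -0.01 e. Where does each step end? Computed end to end, the reaction energy in electronic energy between the minima at the two ends of the path at ωB97M-V/def2-TZVP//B3LYP-D3(BJ)/def2-SVP in the gas phase for the bromo member, -75.1 kcal/mol, is lower than that for the trifluoromethyl member, -70.1 kcal/mol. Which charge goes along with the barrier in this pair?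

In this pair the lower barrier in electronic energy above the complex of the two partners at ωB97M-V/def2-TZVP//B3LYP-D3(BJ)/def2-SVP in the gas phase goes with the less negative charge on C7 at the transition state.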